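Two new bonds have to be made in `C[C:6]#[N+:5][CH2-:3].CCN(C)[C:7]#[N:9]>>CCN(C)[C:7]1=[N:9][CH2:3][N:5]=[C:6]1C`: C6-C7 forms between the carbon that bears the methyl group in the left-hand molecule and the cyano carbon of the right-hand molecule, and C3-N9 forms between the methylene end of the left-hand molecule and the cyano nitrogen. The step drawn here, read from left to right, is a 1,3-dipolar cycloaddition of a nitrile ylide to a nitrile. The ylide is `[CH2-:3][N+:5]#[C:6]C`, and its reacting chain runs C3, N5, C6. C3 is a methylene carbon with two hydrogens and the formal negative charge. N5, bonded to C3 and to C6, carries the formal positive charge and bears no substituent. C6, at the other end of the chain, is joined to N5 by a triple bond and carries a methyl group. The nitrile is `CCN(C)[C:7]#[N:9]`. Here C7 is triple-bonded to N9, and its one further substituent is an amino nitrogen. That nitrogen carries a methyl group and an ethyl group, and these are attached to no atom of the reacting chain. N9 is the terminal atom and bears no substituent. Each new bond joins one end of the ylide to one atom of the cyano group. The product is `CCN(C)[C:7]1=[N:9][CH2:3][N:5]=[C:6]1C`, a neutral molecule with no formal charges. Its ring has five members, with C7, N9, C3, N5 and C6 in that sequence around it, and the amino nitrogen stands outside the ring on C7. No pair of atoms bonded in the reactants is parted in the product: what goes is bond multiplicity. C7-N9 drops to a double bond, and the triple bond of the ylide likewise appears as a double bond between the same two atoms. C3-N5 is drawn as a single bond on both sides of the arrow. The new bond C3-N9 places the methylene group between the two ring nitrogens, N5 and N9. The new bond C6-C7 joins the two ring carbons that bear substituents. On the ring, C6 keeps the methyl group and C7 keeps the amino group, on adjacent atoms, while C3 keeps its two hydrogens. Energies are electronic, at B3LYP-D3(BJ)/def2-SVP in the gas phase, counted from the complex of the two partners; how far a bond has come means the share made of its change in Wiberg bond order between the path's two ends. This step's barrier is 12.6 kcal/mol and its reaction energy -61.9 kcal/mol. The saddle point has C6-C7 at 2.40 Å (bond order 0.23) and C3-N9 at 2.32 Å (bond order 0.21). On the mean the two forming bonds have come 21% of their way at the saddle point; the 37 steps of its class computed alike show a median of 23%, eight of ten between 18% and 24%: this step lies inside that span. These steps split at their median reaction energy, -58.2 kcal/mol: the more downhill half has its saddle points at a median of 22%, the other half at 24%: in this class the bonds have come less far at the saddle points of the more downhill steps; this step is of the more downhill half. Over 167 classes computed alike the classes' saddle points lie at a median of 26% in the most downhill third of the classes, by their median reaction energies (-107.9 kcal/mol to -35.0 kcal/mol), of 39% in the middle third and of 51% in the third at the uphill end (-7.8 kcal/mol to +38.4 kcal/mol); this step's class, at -58.2 kcal/mol, stands in the first third; for related steps textbooks know this direction, the more downhill the earlier the saddle point, as the Hammond postulate. A next step of this step's class has 5 points to allow for around the class's median: eight of ten or more of its steps keep within that; less far the more downhill that next step is.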